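I start with the drawing: `CN(C)[C:7](=[S:2])[O:8][CH2:4]/[CH:6]=[CH:9]/c1ccc(Br)cc1>>CN(C)[C:7]([S:2][C@H:9](c1ccc(Br)cc1)[CH:6]=[CH2:4])=[O:8]`. I read the left side. C7 carries a dimethylamino group, a double bond to S2 and a single bond to O8. O8 holds the methylene carbon C4. C4 is joined to C6, and C6 is double-bonded to C9. C9 carries a hydrogen and the bromophenyl ring. On the right side, S2 is bonded to C9, which keeps the ring and is a stereocentre. C6 is double-bonded to the methylene end C4.

As drawn, from left to right, this step is a [3,3] rearrangement of an O-allylic thiono compound to the S-allylic thiolo compound, drawn as one step.

Now I list the changes. S2-C9 forms. O8-C4 breaks. C7-O8 rises to a double bond, and S2-C7 drops to a single bond. C4-C6 rises to a double bond, and C6-C9 drops to a single bond. That is all I can read off. Three questions stay open. Does anything stop between the two ends? Which of the two bonds has come further at the top? What happens to the charge on O8 and S2?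

I take the path itself. The path runs in one stage. At the transition state the reacting atoms form a ring of six atoms, a chair. I fix my terms next. By bond order is meant the Wiberg bond order in the IAO basis, by charge the IAO charge, at B3LYP-D3(BJ)/def2-SVP.

I begin with the breaking bond, and the reactant has an O8-C4 distance of 1.44 Å at the reactant end of the path. The transition state shows lengths of 2.65 Å for S2-C9 and 1.94 Å for O8-C4 at the transition state. How far has each bond come? S2-C9 has covered 27% of the way to its product bond order, and O8-C4 has covered 57% of the way to its product bond order. Along the path S2-C9 lags behind O8-C4. Where does the top lie between the two ends? The transition state is central.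

On to the charges. I find O8 with a charge of -0.33 e at the reactant end of the path and O8 with a charge of -0.45 e at the transition state. Beside these I set S2 with a charge of -0.31 e at the reactant end of the path and S2 with a charge of -0.26 e at the transition state.

That leaves the energy. How high is the climb, and where does the step end? Unless something else is named, barriers are counted from the minimum at the reactant end of the path and given in enthalpy, in the gas phase, at ωB97M-V/def2-TZVP//B3LYP-D3(BJ)/def2-SVP. The calculation gives a barrier that comes to 30.5 kcal/mol in enthalpy above the minimum at the reactant end of the path at ωB97M-V/def2-TZVP//B3LYP-D3(BJ)/def2-SVP in the gas phase. The step closes with a reaction energy of -9.4 kcal/mol in enthalpy between the minima at the two ends of the path at ωB97M-V/def2-TZVP//B3LYP-D3(BJ)/def2-SVP in the gas phase.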